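In `C[CH3:6].[H]/N=[C:3](/C)[NH2:7]>>[H]/N=[C:3](/C)[CH2:6]C.[NH3:7]`, the bonds to be made are C3-C6 and N7-H6, and the bonds to be broken are C6-H6 and C3-N7. The class of this step gathers steps that start from two molecules, drawn from a public data set and recomputed at one level, in each of which, as here, a carbon-carbon bond forms, a hydrogen-nitrogen bond forms, a carbon-hydrogen bond breaks and a carbon-nitrogen bond breaks. Membership goes by the changing bonds and by which of them share an atom, not by what else the molecules bear; the largest member has 10 non-hydrogen atoms. One molecule is ethane, `C[CH3:6]`, two carbons joined by a single bond with three hydrogens on each; C6 is one of these carbons, and H6 is one of its three hydrogens. Beyond H6, C6 bears two further hydrogens and the other methyl group. The second molecule is acetamidine, `[H]/N=[C:3](/C)[NH2:7]`, which has one carbon, C3, bonded to three groups: a methyl group, an imine nitrogen carrying one hydrogen and joined through a double bond, and the amino nitrogen N7 joined through a single bond. N7 bears two hydrogens and has C3 as its one neighbour among the heavy atoms. Both molecules are neutral as drawn. At the saddle point the reacting atoms C3, C6, H6 and N7 form a ring of four atoms. The new bond C3-C6 gives `[H]/N=[C:3](/C)[CH2:6]C`, in which C3 bears an ethyl group where the amino group stood, and the new bond N7-H6 gives N7 a third hydrogen in ammonia, `N`. B3LYP-D3(BJ)/def2-SVP, gas phase, for energies, geometries and harmonic frequencies alike; in this class two molecules meet at the saddle point, and both barriers count from the separated molecules. The energy that vibrations keep at absolute zero, the zero-point energy, differs between starting point and saddle point: that difference is added to the electronic barrier. For this step the calculation gives 82.9 kcal/mol in electronic energy and 80.9 kcal/mol with zero-point energy: its correction is -2.0 kcal/mol. 130 steps counted for the class: a median correction of -1.6 kcal/mol, four in five between -2.6 kcal/mol and -0.4 kcal/mol; this step's correction lies inside that range. A margin of 1.2 kcal/mol around the electronic barrier less 1.6 kcal/mol took in at least four in five of these steps: keep it for a further step. Checked on this step itself: 81.3 kcal/mol from the rule, 80.9 kcal/mol from the calculation, a distance of 0.4 kcal/mol, inside the margin.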